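Bonds to make and break, by atom label, in `N#Cc1ccc(-c2ccc[n:2][c:5]2[N:9]=[N+:1]=[N-:8])cc1>>N#Cc1ccc(-c2ccc[n:2]3[c:5]2[n:9][n:1][n:8]3)cc1`: N2-N8 is the one new bond on the product side. As drawn, from left to right, this step is an azide-tetrazole ring closure.

Left side, the reactant `N#Cc1ccc(-c2ccc[n:2][c:5]2[N:9]=[N+:1]=[N-:8])cc1`: a pyridine ring with N2 as its ring nitrogen. C5 is the ring carbon bonded to N2, and it carries the azide group, a chain of three nitrogens. N9 is the chain atom attached to C5, N1 is the middle atom with the formal plus charge, and N8 is the free end with the formal minus charge. The ring carbon on the other neighbouring side of C5 carries a phenyl ring, and that phenyl ring has a cyano group para to the link between the two rings. The remaining three pyridine carbons each carry a hydrogen.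

Right side, the product `N#Cc1ccc(-c2ccc[n:2]3[n:8][n:1][n:9][c:5]23)cc1`: a bicycle, with a five-membered tetrazole ring of four nitrogens and one carbon fused to a six-membered ring. The tetrazole runs through N2, C5, N9, N1 and N8, and N2 and C5 are the two atoms shared by both rings. N2 now has three bonded neighbours, with N8 as the new one. Formal charges are gone from the drawing. C5-N9 is drawn single on the left and stands as a ring bond on the right. N1-N8 is drawn double on the left and likewise stands as a ring bond on the right. Nothing drawn on the left is gone on the right: N8 keeps N1 as a partner and gains N2.

The geometries come from B3LYP-D3(BJ)/def2-SVP and stay the same at both levels; the comparison is of electronic energies in the gas phase; each reaction energy is taken between the reactant and the product, each at its lowest located minimum. This step's reaction energy reads -0.4 kcal/mol at B3LYP/def2-SVP and -0.9 kcal/mol at B3LYP-D3(BJ)/def2-SVP; that is a shift of -0.5 kcal/mol. For this class (401 counted steps), the shift has its median at -0.8 kcal/mol; -1.2 kcal/mol to -0.3 kcal/mol holds eight of ten; among those counted, this step lies inside that span. On a further step of the class, its reaction energy at B3LYP/def2-SVP less 0.8 kcal/mol stands for the one at B3LYP-D3(BJ)/def2-SVP; 0.5 kcal/mol is the margin (how far that span reaches from its median); it is the shift's spread that the margin measures: how near either level comes to the true value is another matter. On this step: -0.4 kcal/mol less 0.8 kcal/mol gives -1.2 kcal/mol; the calculation at B3LYP-D3(BJ)/def2-SVP has -0.9 kcal/mol, 0.3 kcal/mol away, inside the margin.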